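Two allyl aryl ethers are set side by side here, `[CH2:13]=[CH:7][CH2:5][O:1][c:4]1[cH:12][cH:9][cH:8][cH:10][c:11]1COC` and `[CH2:13]=[CH:7][CH2:5][O:1][c:4]1[cH:12][cH:9][cH:8][cH:10][c:11]1COC(C)=O`. In each, the ring carbon C4 carries O1, and O1 carries the allyl chain C5, C7, C13. One ring neighbour of C4, the carbon C12, bears a hydrogen. The other, C11, bears the group that is varied: methoxymethyl in one member, acetoxymethyl in the other. The step as drawn for the first member is `COC[c:11]1[c:4]([O:1][CH2:5][CH:7]=[CH2:13])[cH:12][cH:9][cH:8][cH:10]1>>COC[C:11]1=[CH:10][CH:8]=[CH:9][C@@H:12]([CH2:13][CH:7]=[CH2:5])[C:4]1=[O:1]`. C12-C13 forms and O1-C5 breaks. C4-O1 and C5-C7 rise to double bonds, C7-C13 drops to a single bond, the ring loses its aromaticity, and the allyl group ends up on C12. The varied group stands on C11, and C11 lies at neither end of the forming and breaking bonds. In both members a methylene carbon joins C11 to an oxygen atom, and the two groups differ beyond that oxygen.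

The forecaster reasoned that the group could act only electronically through the ring or by weak through-space contacts. The forecaster expected the ester carbonyl to make the acetoxymethyl group somewhat more electron-withdrawing than the methoxymethyl group. A ring with slightly less electron density should give a weaker attack by C12 on the allyl end, and that should nudge the acetoxymethyl barrier up a little. The forecaster concluded that the two barriers would be essentially equal, with the methoxymethyl member marginally lower.

Unless something else is named, an energy here is an electronic energy at ωB97M-V/def2-TZVP on geometries from B3LYP-D3(BJ)/def2-SVP in the gas phase, and a barrier is counted from the reactant at its lowest located minimum. On the two barriers, the blind forecast that the two barriers would come out about the same does not hold: the barrier in electronic energy above the reactant at its lowest located minimum at ωB97M-V/def2-TZVP//B3LYP-D3(BJ)/def2-SVP in the gas phase for the acetoxymethyl member, 38.2 kcal/mol, is lower than that for the methoxymethyl member, 39.8 kcal/mol. The blind forecast of 0.4 kcal/mol for the gap between the two barriers in electronic energy above the reactant at its lowest located minimum at ωB97M-V/def2-TZVP//B3LYP-D3(BJ)/def2-SVP in the gas phase came out 1.2 kcal/mol too small. Between the members, the barrier in electronic energy above the reactant at its lowest located minimum at ωB97M-V/def2-TZVP//B3LYP-D3(BJ)/def2-SVP in the gas phase of the acetoxymethyl member lies 1.6 kcal/mol below that of the methoxymethyl member.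

The transition states come next. In each member the atoms O1, C5, C7, C13, C12 and C4 form a six-membered ring in a chair shape. The charges are IAO charges and the bond orders are of Wiberg's kind, in the IAO basis, at B3LYP-D3(BJ)/def2-SVP. Across the reacting atoms, the two members are about the same in the C12-C13 distance, the O1-C5 distance, the charge on C12, the charge on O1, the charge on C5 and the charge on C13, all at the transition state. As to the progress of the two drawn bonds, O1-C5 is further along than C12-C13 at the transition state of the methoxymethyl member, and O1-C5 is further along than C12-C13 at the transition state of the acetoxymethyl member. Along the path, the transition state is central in both members. The end of the step is the ring ketone with its new allyl branch, and for this product the reaction energy in electronic energy between the separate, relaxed molecules of the two sides at ωB97M-V/def2-TZVP//B3LYP-D3(BJ)/def2-SVP in the gas phase for the methoxymethyl member, 7.7 kcal/mol, and that for the acetoxymethyl member, 8.3 kcal/mol, are about the same. The geometry optimisations carry barriers of their own: the barrier in electronic energy above the reactant at its lowest located minimum at B3LYP-D3(BJ)/def2-SVP in the gas phase for the acetoxymethyl member, 31.4 kcal/mol, is lower than that for the methoxymethyl member, 33.4 kcal/mol.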